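`C[C:2]#[CH:8].C1CCC([S:3][OH:1])C1>>C[C:2](=[CH2:8])[S@:3](C1CCCC1)=[O:1]`

`C[C:2]#[CH:8].C1COC([S:3][OH:1])O1>>C[C:2](=[CH2:8])[S@:3](C1OCCO1)=[O:1]`

The two reactions shown share their class: either one, taken from left to right as drawn, is a syn addition of a sulfenic acid to an alkyne over five centres, giving the vinyl sulfoxide.

In both the cyclopentyl member and the 1,3-dioxolan-2-yl member, the left-hand side holds propyne, whose triple bond joins the methyl-bearing carbon C2 to the terminal carbon C8, and a sulfenic acid, in which S3 carries O1 and O1 carries H1. The right-hand side of each holds a single molecule, a vinyl sulfoxide, in which C2 bears S3 and C8 is a terminal methylene carbon. Two bonds are new on the right-hand side, C8-H1 and C2-S3, and O1-H1 is gone. C8-C2 is drawn as a triple bond on the left and as a double bond on the right; the link between sulfur and oxygen is drawn single on the left and double on the right. The one group changed is the substituent on S3, an atom whose bonds change: it is bonded directly to S3 on both sides, beside O1 on the left and beside O1 and C2 on the right. The cyclopentyl group is a ring of five carbon atoms. The 1,3-dioxolan-2-yl group is a five-membered ring of three carbon atoms and two oxygen atoms, attached through the carbon that stands between the two oxygen atoms.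

The structures of reactants and products were optimised once, at B3LYP-D3(BJ)/def2-SVP, and both levels use them; a difference of 1.0 kcal/mol or less is too close to call; above that, the lower reaction energy is the more negative or less positive one; what is compared throughout is the electronic reaction energy in the gas phase; one definition serves both members: right-hand side less left-hand side, taken between the separate, relaxed molecules of the two sides.

For the reaction energy at B3LYP-D3(BJ)/def2-SVP the calculation returns -27.5 kcal/mol for the cyclopentyl member and -26.5 kcal/mol for the 1,3-dioxolan-2-yl member, 1.0 kcal/mol from each other: no lower member is named.

Taken at ωB97M-V/def2-TZVP, the reaction energy is -30.9 kcal/mol in the cyclopentyl member's case and -28.3 kcal/mol in the 1,3-dioxolan-2-yl member's; the difference comes to 2.6 kcal/mol, and the lower value belongs to the cyclopentyl member.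

Subtracting the cyclopentyl member's reaction energy from the 1,3-dioxolan-2-yl member's gives the energy of a formal exchange: the 1,3-dioxolan-2-yl member's reaction forwards, the cyclopentyl member's backwards.

Between B3LYP-D3(BJ)/def2-SVP and ωB97M-V/def2-TZVP the shifts in reaction energy are -3.4 kcal/mol for the cyclopentyl member, -1.8 kcal/mol for the 1,3-dioxolan-2-yl member; the difference between the two changes by 1.6 kcal/mol, from +1.0 kcal/mol to +2.6 kcal/mol.

In this class, where 217 pairs of 172 reactions are counted, the median sizes are 4.4 kcal/mol for the shift of a reaction energy and 0.5 kcal/mol for the change of a difference; in eight pairs out of ten the change stays at 1.2 kcal/mol or less; for the 144 pairs that can be ranked at B3LYP-D3(BJ)/def2-SVP, the ranking at ωB97M-V/def2-TZVP is the same in 124, reversed in none and too close to call in 20; this pair was itself counted.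

On a further pair from this class, carry the difference at B3LYP-D3(BJ)/def2-SVP over unchanged; eight times out of ten the difference at ωB97M-V/def2-TZVP lies within 1.2 kcal/mol of that; of the 144 ranked pairs the ranking survives in 124; one reaction energy alone shifts by 4.4 kcal/mol in the median, at least double the 0.5 kcal/mol of a difference; the counts compare one setting with the other and give no verdict on either level.

This pair's own difference changes by 1.6 kcal/mol between the two settings, outside the rule's 1.2 kcal/mol; the call is too close at B3LYP-D3(BJ)/def2-SVP; at ωB97M-V/def2-TZVP the lower reaction energy belongs to the cyclopentyl member.

How often such an estimate holds was counted on some computed cases of the class; for further cases it may hold less often.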